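`COc1ccc([CH:9]=[N+:7]=[N-:2])cc1.C[C:8]#[C:3]Br>>COc1ccc([C@H:9]2[N:7]=[N:2][C:8](C)=[C:3]2Br)cc1`

`COC(=O)[CH:9]=[N+:7]=[N-:2].C[C:8]#[C:3]Br>>COC(=O)[C@H:9]1[N:7]=[N:2][C:8](C)=[C:3]1Br`

Each of the two reactions drawn here, read from left to right, is a 1,3-dipolar cycloaddition of a diazo compound to an alkyne.

One group separates the two drawings: the 4-methoxyphenyl member carries a benzene ring with a para methoxy group on C9, and the methoxycarbonyl member carries a methyl ester on C9, joined through its carbonyl carbon. In each member the diazo compound is a chain of three atoms. C9 holds one hydrogen and the varied group and is double-bonded to N7, which has the formal plus charge; N7 is double-bonded to N2, the end atom, which has the formal minus charge. The partner is the same bromoalkyne in both members, with a triple bond C3-C8, bromine on C3 and a methyl group on C8. Two bonds form, C9-C3 and N2-C8, and no bond breaks as drawn. C9-N7 drops to a single bond, and C3-C8, triple in the alkyne, is double in the product. The varied group sits directly on C9, an atom that gains a bond. Each product is a five-membered ring of C9, N7, N2, C8 and C3, with double bonds N7-N2 and C3-C8. C9 is the ring atom with four single bonds, holding hydrogen and the varied group, while bromine remains on C3 and the methyl group on C8.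

The level B3LYP-D3(BJ)/def2-SVP and the gas phase hold for every barrier here; one set of geometries, from B3LYP-D3(BJ)/def2-SVP, serves both kinds of energy, and the harmonic frequencies come from there too; at 1.0 kcal/mol or less a gap counts as too close to call; both members' barriers are counted from the separated molecules; a free energy here means 298.15 K and an ideal gas at 1 atm for every molecule; the free energy, unlike the electronic energy, counts that two separate molecules give up free motion to reach one saddle point.

The 4-methoxyphenyl member's barrier stands at 11.3 kcal/mol and the methoxycarbonyl member's at 16.3 kcal/mol in electronic energy, a gap of 5.0 kcal/mol with the 4-methoxyphenyl member as the lower.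

In free energy the barrier is 23.5 kcal/mol for the 4-methoxyphenyl member and 28.3 kcal/mol for the methoxycarbonyl member: the two lie 4.8 kcal/mol apart, and the 4-methoxyphenyl member has the lower barrier.

From electronic energy to free energy the 4-methoxyphenyl member's barrier moves by +12.2 kcal/mol and the methoxycarbonyl member's by +12.0 kcal/mol; the gap between the two, counted as the methoxycarbonyl member's barrier less the 4-methoxyphenyl member's, changes from +5.0 kcal/mol to +4.8 kcal/mol, by 0.2 kcal/mol.

For the 327 pairs counted in this class, which 313 reactions make up, a single barrier moves by a median of 12.8 kcal/mol, the gap of a pair by a median of 0.6 kcal/mol, signs left aside; eight of ten gaps keep within 1.1 kcal/mol; of the 226 pairs whose gap is called in electronic energy, the order is kept in free energy by 196, turned round by none and too close to call for 30; the count holds this pair too.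

If a further pair of this class is in question, carry the gap over from electronic energy to free energy unchanged and allow 1.1 kcal/mol, which covers eight cases of ten; the barriers themselves move at least twice as far: 12.8 kcal/mol in the median against 0.6 kcal/mol; none of these numbers says how accurate the harmonic treatment is.

Here the gap moves by 0.2 kcal/mol and so lies within the 1.1 kcal/mol that eight of ten keep; the 4-methoxyphenyl member has the lower barrier in electronic energy and in free energy alike: the order holds.

How often such an estimate holds was counted on some computed cases of the class; for further cases it may hold less often.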